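`CCC[CH2:2][CH2:1][N+:8](C)(C)[CH2-:7]`

Two methyl groups, a pentyl chain and a methylene carbon with a formal negative charge, C7, sit on the positively charged nitrogen N8 of the reactant in `CCC[CH2:2][CH2:1][N+:8](C)(C)[CH2-:7]>>C[N:8](C)[CH3:7].CCC[CH:2]=[CH2:1]`. As drawn, from left to right, this step is an alpha',beta elimination of a free ammonium ylide over five centres, the ylide carbon taking the beta hydrogen, giving an alkene and a tertiary amine. C1 is the methylene end of the pentyl chain, bonded to N8, and its neighbour C2 bears H2, one further hydrogen and a propyl group. H2 passes from C2 to C7: the H2-C7 bond forms and the H2-C2 bond breaks. The C1-N8 bond breaks, and C2-C1 rises to a double bond. N8 and C7 are uncharged in trimethylamine, `C[N:8](C)[CH3:7]`, where C7 is a methyl group, and C1 is the terminal carbon of the alkene `C=CCCC`. The level is B3LYP-D3(BJ)/def2-SVP throughout, and the kind of energy is electronic; a barrier is counted from the reactant at its lowest located minimum; a solvent model enters by single points alone, on the geometries optimised in the gas phase. This step's barrier stands at 13.9 kcal/mol in a conductor-like polarizable continuum model of acetonitrile and at 15.6 kcal/mol in the SMD (solvation model based on density) continuum model of acetonitrile, and the shift is +1.7 kcal/mol. Looking at all 35 counted steps of this class, the median of the shifts is +1.5 kcal/mol, and +1.0 kcal/mol to +1.7 kcal/mol is the span of eight in ten; this step, itself counted, lies at the upper edge of that span. Turning to a further step of this class, its barrier in the conductor-like model of acetonitrile plus 1.5 kcal/mol stands for the one in the SMD model of acetonitrile, plus or minus 0.5 kcal/mol, the farthest that the span runs from its median; the margin takes up the spread of the shift: how near a continuum model comes to a real solvent is another matter. Carried out on this step, the rule gives 13.9 kcal/mol plus 1.5 kcal/mol, that is 15.4 kcal/mol, and the calculation in the SMD model of acetonitrile has 15.6 kcal/mol, a distance of 0.2 kcal/mol, inside the margin; the barrier in the conductor-like model of acetonitrile, left as it is, lies 1.7 kcal/mol from the value computed in the SMD model of acetonitrile. On the same geometries the more reliable ωB97M-V/def2-TZVP puts this step's gas-phase barrier 10.0 kcal/mol higher than B3LYP-D3(BJ)/def2-SVP does.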